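As drawn, the diene `N#C[C:9]1=[CH:4][CH:3]=[CH:8]C1` is a five-membered ring in which C9 carries a cyano group, while C4, C3 and C8 each carry a hydrogen. The alkene `N#C[CH:1]=[CH2:6]` has a cyano group on C1 and a methylene end at C6. In the product `N#C[C@@:9]12C[C@@H:8]([CH:3]=[CH:4]1)[C@@H:1](C#N)[CH2:6]2` C9-C6 forms and C8-C1 forms. C9-C4, C3-C8 and C6-C1 each drop to a single bond, and C4-C3 rises to a double bond. The reacting atoms make a ring of six at the saddle point, and the path treated is the endo one.

The forecaster reasoned that a cyano group on each partner would leave both short of electron density and would widen the frontier orbital gap. It reasoned that C9 should also give up its conjugation with the cyano group on bonding to C6. The barrier was therefore expected to lie above that of an unsubstituted cyclopentadiene with a cyano-bearing alkene. For the reaction energy the forecaster thought that the exchange of two pi bonds for two sigma bonds would release much energy, and that the lost conjugation would trim the release.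

A convention for the energies comes next: the level is ωB97M-V/def2-TZVP//B3LYP-D3(BJ)/def2-SVP in the gas phase and the energies are given in electronic energy, unless something else is named; a barrier is counted from the separated molecules. Within it the calculation gives a 16.2 kcal/mol barrier in electronic energy above the separated molecules at ωB97M-V/def2-TZVP//B3LYP-D3(BJ)/def2-SVP in the gas phase. On the height of the saddle point, the blind forecast of 21.0 kcal/mol for the barrier in electronic energy above the separated molecules at ωB97M-V/def2-TZVP//B3LYP-D3(BJ)/def2-SVP in the gas phase came out 4.8 kcal/mol too high. The adduct lies at a -28.2 kcal/mol reaction energy in electronic energy between the separate, relaxed molecules of the two sides at ωB97M-V/def2-TZVP//B3LYP-D3(BJ)/def2-SVP in the gas phase. The blind forecast of -25.0 kcal/mol for the reaction energy in electronic energy between the separate, relaxed molecules of the two sides at ωB97M-V/def2-TZVP//B3LYP-D3(BJ)/def2-SVP in the gas phase came out 3.2 kcal/mol too high.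

The same saddle point can be quoted in other kinds of energy. With vibrational zero-point terms one obtains an 18.1 kcal/mol barrier in electronic energy with zero-point energy above the separated molecules at ωB97M-V/def2-TZVP//B3LYP-D3(BJ)/def2-SVP in the gas phase. Thermal terms lead to a 17.2 kcal/mol barrier in enthalpy above the separated molecules at ωB97M-V/def2-TZVP//B3LYP-D3(BJ)/def2-SVP in the gas phase. The next quantity is a 31.1 kcal/mol barrier in free energy (harmonic, 1 atm) above the separated molecules at ωB97M-V/def2-TZVP//B3LYP-D3(BJ)/def2-SVP in the gas phase. In the treatment of low modes after Grimme, the entropy of each vibration is placed between that of a harmonic oscillator and that of a free rotor, closer to the rotor the softer the vibration, while zero-point energy and enthalpy stay harmonic. This treatment yields a 31.4 kcal/mol barrier in free energy (low modes after Grimme, 1 atm) above the separated molecules at ωB97M-V/def2-TZVP//B3LYP-D3(BJ)/def2-SVP in the gas phase. In the other standard state it becomes a 29.5 kcal/mol barrier in free energy (low modes after Grimme, 1 M) above the separated molecules at ωB97M-V/def2-TZVP//B3LYP-D3(BJ)/def2-SVP in the gas phase.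

Turning to the level of theory, keeping the structures of the saddle point and of the minima on both sides as B3LYP-D3(BJ)/def2-SVP gave them, the barrier in electronic energy above the separated molecules in the gas phase is 12.2 kcal/mol at B3LYP-D3(BJ)/def2-SVP, 21.0 kcal/mol at B3LYP/6-31G(d), 15.9 kcal/mol at M06-2X/def2-TZVP, 15.3 kcal/mol at ωB97X-D/def2-SVP and 16.2 kcal/mol at ωB97M-V/def2-TZVP. As to the medium, going from the gas phase to the SMD (solvation model based on density) continuum model of acetonitrile at B3LYP-D3(BJ)/def2-SVP, in electronic energy, moves the barrier, counted from the separated molecules, by 0.3 kcal/mol, which counts as about the same. For the second solvent, going from the gas phase to the SMD (solvation model based on density) continuum model of toluene at B3LYP-D3(BJ)/def2-SVP, in electronic energy, raises the barrier, counted from the separated molecules, by 1.1 kcal/mol.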